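The forecaster's first thought, on seeing `C[C:6](C)([CH2:5]O)[CH2:4][CH:9]=O` set beside `C[C:6](C)=[CH2:4]` and `O=[CH:9][CH2:5]O`, concerned the ring of reacting atoms. The forecaster reasoned that the formyl carbon would have to bridge two carbons at once. It reasoned that such bridging should give poor overlap, and that no hydrogen transfer and no lone pair would open a softer way. The two methyl groups on C6 were expected to steady the developing alkene, and the formyl group was expected to allow some polarisation of the bond that carries it. The hydroxyl group on C5 was expected to help hardly at all. The forecaster concluded that the barrier should stand well above ordinary pericyclic values. With three bonds changing at once and two closed-shell products, the forecaster expected a transition state midway along the path. It reasoned that both C5-C9 and C6-C5 should be stretched to intermediate lengths, and that the forming bond should be the longer of the two since formation was thought to trail cleavage in such shifts.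

What can be read from the drawing alone? C9 sits on C4, C4 on C6, and C6 on C5, which bears the hydroxyl group. C5-C9 forms, C6-C5 breaks, C4-C9 breaks, and C6-C4 rises to a double bond. These four atoms make up the ring of four at the transition state.

What has to be known next is where the atoms stand at the saddle point. The bond to be made comes out in the optimised structure as C5-C9 at 1.95 Å at the transition state, against C5-C9 at 1.51 Å at the product end of the path. On that distance, the blind forecast of 2.25 Å for C5-C9 at the transition state came out 0.30 Å too long. How wide has the backbone bond opened? It starts as C6-C5 at 1.55 Å at the reactant end of the path, and the saddle point has C6-C5 at 2.55 Å at the transition state. The forecast of 2.05 Å for C6-C5 came out 0.50 Å too short. The remaining question of geometry is the bond that still ties the formyl carbon to C4: the calculation finds C4-C9 at 1.50 Å at the reactant end of the path and C4-C9 at 1.61 Å at the transition state.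

Lengths alone do not tell how much bonding is left, and for that a convention is needed: bond orders are Wiberg bond orders in the IAO basis and charges are IAO charges, at B3LYP-D3(BJ)/def2-SVP. By this measure C5-C9 has made 58% of its change in bond order at the transition state, and C6-C5 has made 84% of its change in bond order. For the third bond, C4-C9 has made 22% of its change in bond order. As to sequence, along the path C4-C9 lags behind C5-C9, and along the path C4-C9 lags behind C6-C5. Does the path show separate phases? In the calculation, along the path the bonds change in one stage. The average remains to be asked for: on average the three forming and breaking bonds stand at 55% of their change in bond order at the transition state. Regarding the position of the saddle point, the blind forecast that the transition state would be central holds: this is a central transition state.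

How high is it? A convention for the energies comes before any answer: unless something else is named, an energy here is an electronic energy at ωB97M-V/def2-TZVP on geometries from B3LYP-D3(BJ)/def2-SVP in the gas phase, and a barrier is counted from the minimum at the reactant end of the path. The products lie apart from the reactant by a reaction energy in electronic energy between the minima at the two ends of the path at ωB97M-V/def2-TZVP//B3LYP-D3(BJ)/def2-SVP in the gas phase that comes to 18.8 kcal/mol. Does the height depend on the functional? Keeping the structures of the saddle point and of the minima on both sides as B3LYP-D3(BJ)/def2-SVP gave them, the barrier in electronic energy above the minimum at the reactant end of the path in the gas phase is 75.5 kcal/mol at B3LYP-D3(BJ)/def2-SVP, 79.0 kcal/mol at M06-2X/def2-TZVP and 80.0 kcal/mol at ωB97M-V/def2-TZVP. Against that final value, the blind forecast of 68.0 kcal/mol for the barrier in electronic energy above the minimum at the reactant end of the path at ωB97M-V/def2-TZVP//B3LYP-D3(BJ)/def2-SVP in the gas phase came out 12.0 kcal/mol too low.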